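`COC(=O)[c:6]1[n:10][n:8][cH:2][n:7][n:9]1.CC[C:4]#[CH:3]`

Two bonds have to be made, C6-C3 and C2-C4, and you can read both off the drawing: `COC(=O)[c:6]1[n:10][n:8][cH:2][n:7][n:9]1.CC[C:4]#[CH:3]>>CC[C:4]1=[CH:3][C@:6]2(C(=O)OC)[N:10]=[N:8][C@H:2]1[N:7]=[N:9]2`. As drawn, from left to right, this step is a Diels-Alder reaction of an azine with an alkyne. What are the two molecules? On the left you have a tetrazine, a six-membered ring of four nitrogen atoms and two carbon atoms, in which C6 and C2 are linked through N10 and N8 along one path and through N9 and N7 along the other. C6 carries the methyl ester group and C2 carries a hydrogen. Its partner is a terminal alkyne with the triple bond C3-C4: C3 carries a hydrogen and C4 carries an ethyl group. Which end of the alkyne meets which ring carbon? C3, the end with the hydrogen, bonds to C6, the carbon with the ester group, and C4, the end with the ethyl group, bonds to C2. What happens to the bonds already in the ring? C6-N9, C6-N10, N7-C2 and N8-C2 drop to single bonds, while N9-N7 and N10-N8 rise to double bonds. And what is new in the product? C6 and C2 each now bear four single bonds, and a bridge of C3 and C4, joined by a double bond, spans them beside two bridges of two nitrogen atoms each. The two barriers told here count from the separated molecules; in this class two molecules meet at the saddle point; all at B3LYP-D3(BJ)/def2-SVP, geometries and harmonic frequencies too, as ideal gases at 298.15 K and 1 atm each. To the electronic barrier are added the changes in zero-point energy and thermal enthalpy and the entropy term, which is minus the temperature times the change in entropy. This step has an electronic barrier of 9.7 kcal/mol; in free energy it stands at 23.7 kcal/mol: a correction of +14.0 kcal/mol. By itself the entropy term is +13.6 kcal/mol: two molecules that moved freely are one unit at the saddle point, and that motion is now vibration. Counted over 182 of the class's steps, the correction has a median of +14.5 kcal/mol; the middle four fifths reach from +12.5 kcal/mol to +16.4 kcal/mol; the step told here lies inside that range. A margin of 2.0 kcal/mol around the electronic barrier plus 14.5 kcal/mol took in at least four in five of these steps: keep it for a further step. 9.7 kcal/mol plus 14.5 kcal/mol makes 24.2 kcal/mol; computed: 23.7 kcal/mol; the gap, 0.5 kcal/mol, lies inside the margin.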